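`CO[C@H:6]1[C:4](=O)[CH:7]=[C:3]1C1CC1`

Which bonds have to be made and broken, from C4-C6 onward, to get from the left side to the right side of `CO[C@H:6]1[C:4](=O)[CH:7]=[C:3]1C1CC1>>CO/[CH:6]=[C:3](\C1CC1)[CH:7]=[C:4]=O`?

The step drawn here, read from left to right, is an electrocyclic ring opening of a cyclobutenone to a vinylketene.

C4-C6 is the one bond that breaks, and no pair of atoms unbonded in the reactant becomes bonded in the product. The other changes lie in bonds already present. C4-C7 rises to a double bond, C3-C6 rises to a double bond, and C7-C3 drops to a single bond. On the left stands a four-membered carbon ring made of C3, C4, C6 and C7, with a ketone carbonyl at C4 and the ring double bond between C3 and C7. C6 is a stereocentre and carries a methoxy group and a hydrogen, C3 carries a cyclopropyl group, and C7 carries a hydrogen. On the right stands an open chain running C6, C3, C7, C4 and ending in the oxygen on C4. The ketene unit consists of C7, C4 and that oxygen, joined by two double bonds. C6 is an alkene carbon in the product, with its methoxy group drawn on the same side of C3-C6 as the cyclopropyl group on C3.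

Reaction energies are differences between the reactant and the product, each at its lowest located minimum; the comparison is of electronic energies in the gas phase; only the level of the energy changes: the geometries are those of B3LYP-D3(BJ)/def2-SVP. The reaction energy of this step is -2.1 kcal/mol at B3LYP-D3(BJ)/def2-SVP, 1.0 kcal/mol at ωB97M-V/def2-TZVP: the reaction energy shifts by +3.1 kcal/mol; the two levels give the reaction energy opposite signs. In this class, with 919 steps counted, the median shift is +2.6 kcal/mol and eight of ten fall between +1.2 kcal/mol and +4.1 kcal/mol; this step, one of those counted, lies inside that span. On a further step of the class, add 2.6 kcal/mol to its reaction energy at B3LYP-D3(BJ)/def2-SVP to estimate the one at ωB97M-V/def2-TZVP, usually to within 1.5 kcal/mol, as far as that span reaches from the median; it is the shift's spread that the margin measures: how near either level comes to the true value is another matter. For this step the rule yields -2.1 kcal/mol plus 2.6 kcal/mol, that is 0.5 kcal/mol; the calculation at ωB97M-V/def2-TZVP has 1.0 kcal/mol; the difference, 0.5 kcal/mol, is inside the margin.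

How often such an estimate holds was counted on some computed cases of the class; for further cases it may hold less often.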